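Student: How high is the barrier when the open chain `[H]/[N:1]=[CH:4]\[C-:5]=[O+:8]\[H]` closes to the small ring `OC1=CN1`, and what does the transition state look like?

Tutor: Let us begin as a forecaster did who saw the structures alone. The forecaster reasoned that C5, drawn with a negative charge next to a positively charged O8, should be read as a carbene centre. It reasoned that the lone pair of the oxygen would feed the empty orbital on C5, and, mistakenly, that the imine part of the chain would do the same through C4; an imine attached through its carbon is chiefly a π acceptor. The open form was therefore expected to be a comfortable place to start from. The ring was expected to be an uncomfortable place to arrive at, so the forecaster concluded that the closure would cost energy. From this the forecaster inferred that the transition state should look like the ring and not like the chain.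

As for the height of the climb, the forecaster argued that the angle at C4 would have to be pinched hard and that N1 would have to pyramidalize on the way. It reasoned that the donation from O8 would be given up as C5 takes on its new neighbour, so that the hydroxyl group should add to the cost. The forecaster thought that C4 would give up its conjugation likewise. For the new contact the forecaster pictured a distance that would already be contracted at the top of the path but would still be longer than in the finished ring.

Now the structures themselves. In `[H]/[N:1]=[CH:4]\[C-:5]=[O+:8]\[H]` four heavy atoms stand in a row: N1, C4, C5, O8. In `[C:5]1([OH:8])=[CH:4][NH:1]1` N1, C4 and C5 make a ring of three atoms, and O8 hangs on C5 as a hydroxyl group. N1-C5 forms. N1-C4 and C5-O8 drop to single bonds, and C5-C4 rises to a double bond.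

Next, what the calculation finds for the course of the closure: the path has a single stage. The geometry at the top shows an N1-C5 distance of 2.01 Å at the transition state, and the ring ends with an N1-C5 distance of 1.42 Å at the product end of the path. A word on the bookkeeping of electrons: the charges are IAO charges and the bond orders are of Wiberg's kind, in the IAO basis, at B3LYP-D3(BJ)/def2-SVP. The calculation gives an N1-C5 bond order of 0.69 at the transition state, and N1-C5 has covered 63% of the way to its product bond order. Beside it stand a C5-C4 bond order of 1.80 and an N1-C4 bond order of 1.14. For the oxygen the calculation gives a C5-O8 bond order of 1.26.

Now the energies, and their convention: the level is M06-2X/def2-TZVP//B3LYP-D3(BJ)/def2-SVP in the gas phase and the energies are given in electronic energy, unless something else is named; a barrier is counted from the minimum at the reactant end of the path. The calculation gives a 36.2 kcal/mol barrier in electronic energy above the minimum at the reactant end of the path at M06-2X/def2-TZVP//B3LYP-D3(BJ)/def2-SVP in the gas phase. The ring itself comes with a reaction energy of 5.3 kcal/mol in electronic energy between the minima at the two ends of the path at M06-2X/def2-TZVP//B3LYP-D3(BJ)/def2-SVP in the gas phase. With other functionals, the same saddle point gives a barrier in electronic energy above the minimum at the reactant end of the path in the gas phase of 34.5 kcal/mol at B3LYP-D3(BJ)/def2-SVP, 39.0 kcal/mol at ωB97M-V/def2-TZVP and 36.2 kcal/mol at M06-2X/def2-TZVP.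

That leaves the guesses, one by one. On the place of the transition state along the path: the blind forecast that the transition state would be late holds: the transition state is late. On the new bond: the blind forecast of 1.85 Å for N1-C5 at the transition state came out 0.16 Å too short. On the climb: the blind forecast of 40.0 kcal/mol for the barrier in electronic energy above the minimum at the reactant end of the path at M06-2X/def2-TZVP//B3LYP-D3(BJ)/def2-SVP in the gas phase came out 3.8 kcal/mol too high.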